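`C=[C:2]1[O:9][C:7](=O)[C@:4]1(C)c1ccoc1`

On C4 of the reactant `C=[C:2]1[O:9][C:7](=O)[C@:4]1(C)c1ccoc1` sit a methyl group and a furan ring, the ring bonded through a carbon that has no bond to the furan oxygen. C4 is also bonded to C2 and C7, so it carries four different groups and no hydrogen, and it is drawn with a defined configuration. Next to it, C2 carries an exocyclic methylene group, and C7 carries a carbonyl oxygen. O9 is bonded to both C2 and C7. The reaction as drawn is `C=[C:2]1[O:9][C:7](=O)[C@:4]1(C)c1ccoc1>>C=[C:2]=[O:9].C[C:4](c1ccoc1)=[C:7]=O`. As drawn, from left to right, this step is a [2+2] cycloreversion of a 4-alkylidene beta-lactone to two ketenes.

The reactant holds a four-membered ring. Going round it, one meets C2, O9, C7 and C4. C4-C2 is the carbon-carbon single bond between the substituted carbon and the alkylidene carbon, and C7-O9 is the single bond between the carbonyl carbon and the ring oxygen of the lactone. These two bonds share no atom. C4-C2 breaks and C7-O9 breaks, and the ring comes apart into two fragments of two ring atoms each: C2 with O9, and C4 with C7. Within the fragments, O9-C2 rises to a double bond, and C4-C7 rises to a double bond.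

The first fragment is `C=[C:2]=[O:9]`, the ketene that carries two hydrogens on its methylene end and no other substituent. C2 stands between the methylene carbon and O9, so the ring oxygen of the reactant ends up in this ketene. The second fragment is `C[C:4](=[C:7]=O)c1ccoc1`, in which C7 keeps its carbonyl oxygen and stands between that oxygen and C4. The methyl group and the furan ring stay on C4, which in this ketene is bonded to three atoms: the methyl carbon, the furan carbon and C7. The defined configuration drawn at C4 is gone in this product. No bond of the furan ring or of the methyl group stands among the bonds that change.

Counted from the minimum at the reactant end of the path, the energies are electronic, at B3LYP-D3(BJ)/def2-SVP in the gas phase; how far a bond has come is measured by the share made of its change in Wiberg bond order from end to end of the path. The barrier comes to 46.6 kcal/mol, the reaction energy to +21.3 kcal/mol. The saddle point in numbers: C4-C2 1.77 Å (bond order 0.58) and C7-O9 2.34 Å (bond order 0.14). There the two breaking bonds have come 63% of their way on the mean; in its class, 53 steps computed alike, the median is 57% and eight of ten lie between 54% and 62%: this step lies at the upper edge of that span, within a point of its end. These steps split at their median reaction energy, +24.5 kcal/mol: the less uphill half has its saddle points at a median of 60%, the other half at 56%: in this class the bonds have come further at the saddle points of the less uphill steps; this step is of the less uphill half. Three classes computed alike, in the order of their median reaction energies, each with that median and with the median of how far the bonds have come at its saddle points: 281 steps of the kind a 1,3-dipolar cycloaddition of a nitrile imine to an alkene: -56.1 kcal/mol, 23%; 337 steps of the kind a retro-Diels-Alder loss of dinitrogen from a 3,6-dihydropyridazine to a diene: -31.5 kcal/mol, 39%; this step's own class, 53 steps: +24.5 kcal/mol, 57%. In 0 of every 100 steps of this step's class the bond that stands in C4-C2's place is further along at the saddle point than the one in C7-O9's, in 98 the other way round; in 2 the two are level or no call can be made; in this step C7-O9 is the further along. Within 5 points of the median of this step's class: there lie eight of ten or more of its steps, and so much a next step of the class has to allow for.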